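Look at the groups on the reacting atoms in `C/[N:1]=[N+:9](\C)[N-:7]C(=O)C(F)(F)F.C[C:5](CC#N)=[CH2:2]>>C[N:1]1[N:9](C)[N:7](C(=O)C(F)(F)F)[CH2:2][C@@:5]1(C)CC#N`. N1 carries a methyl group and a double bond to N9. N9 carries the second methyl group and the formal positive charge. N7 carries the formal negative charge and a trifluoroacetyl group. On the alkene, C5 bears a methyl group and a cyanomethyl group, and C2 is a methylene end.

Two bonds form, N1-C5 and N7-C2. N1-N9 drops to a single bond, and C5-C2 drops to a single bond. The product is a five-membered ring of three nitrogens and two carbons. The step drawn here, read from left to right, is a 1,3-dipolar cycloaddition of an azimine to an alkene.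

How high is the barrier of this step, and what becomes of that number once the kind of energy and the starting point of the count are varied? Energies are given in electronic energy at ωB97M-V/def2-TZVP//B3LYP-D3(BJ)/def2-SVP in the gas phase, unless something else is named, and a barrier is counted from the separated molecules. The transition state computed for this step is the endo one. In the calculation, the step has a barrier of 13.4 kcal/mol in electronic energy above the separated molecules at ωB97M-V/def2-TZVP//B3LYP-D3(BJ)/def2-SVP in the gas phase.

What happens to this figure when the vibrations of the molecules enter? Zero-point energy is the vibrational energy that a molecule keeps even at the lowest level of its vibrations. With it, the step has a barrier of 15.2 kcal/mol in electronic energy with zero-point energy above the separated molecules at ωB97M-V/def2-TZVP//B3LYP-D3(BJ)/def2-SVP in the gas phase.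

What does enthalpy do to the figure? Going from electronic energy to enthalpy at B3LYP-D3(BJ)/def2-SVP in the gas phase moves the barrier, counted from the separated molecules, by 1.0 kcal/mol, which counts as about the same.

And free energy? The harmonic treatment yields a barrier of 30.1 kcal/mol in free energy (harmonic, 1 atm) above the separated molecules at ωB97M-V/def2-TZVP//B3LYP-D3(BJ)/def2-SVP in the gas phase. The treatment of the low modes after Grimme yields a barrier of 30.1 kcal/mol in free energy (low modes after Grimme, 1 atm) above the separated molecules at ωB97M-V/def2-TZVP//B3LYP-D3(BJ)/def2-SVP in the gas phase.

Which numbers belong to the other standard state? The harmonic count gives a barrier of 28.3 kcal/mol in free energy (harmonic, 1 M) above the separated molecules at ωB97M-V/def2-TZVP//B3LYP-D3(BJ)/def2-SVP in the gas phase. The count after Grimme gives a barrier of 28.2 kcal/mol in free energy (low modes after Grimme, 1 M) above the separated molecules at ωB97M-V/def2-TZVP//B3LYP-D3(BJ)/def2-SVP in the gas phase.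

Every barrier so far starts from the separated molecules. The two partners also form a complex, and the count can start there. From that zero, the step has a barrier of 22.2 kcal/mol in electronic energy above the complex of the two partners at ωB97M-V/def2-TZVP//B3LYP-D3(BJ)/def2-SVP in the gas phase. In free energy, the same zero yields a barrier of 27.3 kcal/mol in free energy (harmonic, 1 M) above the complex of the two partners at ωB97M-V/def2-TZVP//B3LYP-D3(BJ)/def2-SVP in the gas phase.

How far apart do the two zeros lie at the level of the geometries? Counted from the complex of the two partners the barrier in electronic energy at B3LYP-D3(BJ)/def2-SVP in the gas phase is 12.1 kcal/mol higher than counted from the separated molecules. One caution: in a basis of this size each partner borrows the other's basis functions once the two are close, which lowers the complex and the transition state by a few kcal/mol against the separated molecules (basis-set superposition).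

Where does the step lead? The calculation has a -24.2 kcal/mol reaction energy in electronic energy between the minima at the two ends of the path at B3LYP-D3(BJ)/def2-SVP in the gas phase. The step ends with a -27.9 kcal/mol reaction energy in electronic energy between the minima at the two ends of the path at ωB97M-V/def2-TZVP//B3LYP-D3(BJ)/def2-SVP in the gas phase.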